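A: Start with the two reactants, `C[C@H:8]1[C:2](=[O:5])[CH2:9][CH:1]=[C:6]1c1ccccc1F` and `C[C@@H:8]1[C:2](=[O:5])[CH2:9][CH:1]=[C:6]1C(=O)C(F)(F)F`. Each is a five-membered ring in which the carbonyl carbon C2 stands between C8, which carries a methyl group, and the methylene C9, while C1 and C6 form the ring double bond.

B: And what must happen to that ring?

A: For the 2-fluorophenyl member the step is written `C[C@H:8]1[C:2](=[O:5])[CH2:9][CH:1]=[C:6]1c1ccccc1F>>C/[CH:8]=[C:6](\c1ccccc1F)[CH:1]=[CH2:9].[C-:2]#[O+:5]`. Both members lose carbon monoxide. C8-C2 and C9-C2 break, C8-C6 and C1-C9 rise to a double bond, C2-O5 rises to a triple bond, and C6-C1 drops to a single bond.

B: Where does the change between the members sit?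

A: On C6, with a 2-fluorophenyl group in one member and a trifluoroacetyl group in the other. C6 is itself a reacting atom, and it is bonded to C8, which loses its bond to C2.

B: What would one expect from the structures alone?

A: The forecaster expected the trifluoroacetyl group to draw electron density from the developing diene and to stabilise the framework left behind by the departing carbon monoxide. It reasoned that the 2-fluorophenyl ring would twist out of plane and deliver less stabilisation. The forecaster thought that enone conjugation in the trifluoroacetyl reactant would cancel part of that advantage. The forecaster concluded that the trifluoroacetyl member would have the lower barrier and guessed a size for the gap. Barriers are counted from the reactant at its lowest located minimum; unless something else is named they are given in electronic energy, in the gas phase, at ωB97M-V/def2-TZVP//B3LYP-D3(BJ)/def2-SVP. On the ranking of the two members, the blind forecast that the trifluoroacetyl member would have the lower barrier holds: the barrier in electronic energy above the reactant at its lowest located minimum at ωB97M-V/def2-TZVP//B3LYP-D3(BJ)/def2-SVP in the gas phase for the trifluoroacetyl member, 54.0 kcal/mol, is lower than that for the 2-fluorophenyl member, 55.1 kcal/mol. The blind forecast of 2.0 kcal/mol for the gap by which the trifluoroacetyl member would lie below the other, both barriers taken in electronic energy above the reactant at its lowest located minimum at ωB97M-V/def2-TZVP//B3LYP-D3(BJ)/def2-SVP in the gas phase, came out 0.9 kcal/mol too large, which counts as a hit.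

B: Stated from one member to the other?

A: In the calculation, the barrier in electronic energy above the reactant at its lowest located minimum at ωB97M-V/def2-TZVP//B3LYP-D3(BJ)/def2-SVP in the gas phase of the trifluoroacetyl member lies 1.1 kcal/mol below that of the 2-fluorophenyl member.

B: Now the transition states. C6 is bonded to C8. How far has C8-C2 come in each?

A: By bond order is meant the Wiberg bond order in the IAO basis, at B3LYP-D3(BJ)/def2-SVP. The share of its change in bond order that C8-C2 has made at the transition state of the 2-fluorophenyl member, 57%, is larger than that at the transition state of the trifluoroacetyl member, 51%.

B: And C9-C2, on the other side of C2?

A: The share of its change in bond order that C9-C2 has made at the transition state of the trifluoroacetyl member, 69%, is larger than that at the transition state of the 2-fluorophenyl member, 59%.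

B: What about the two breaking bonds as a pair?

A: The mean share of their change in bond order that the two breaking bonds have made at the transition state of the 2-fluorophenyl member, 58%, and that at the transition state of the trifluoroacetyl member, 60%, are about the same.

B: Within the trifluoroacetyl member, how do they stand?

A: At the transition state of the trifluoroacetyl member, C8-C2 is less advanced than C9-C2.

B: How evenly do the bonds change in each member?

A: The synchronicity at the transition state of the trifluoroacetyl member, 0.86, is smaller than that at the transition state of the 2-fluorophenyl member, 0.98.

B: Where along the path does each saddle point sit?

A: The transition state of the 2-fluorophenyl member is central, and the transition state of the trifluoroacetyl member is late.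

B: Where does the step end?

A: The reaction energy in electronic energy between the separate, relaxed molecules of the two sides at ωB97M-V/def2-TZVP//B3LYP-D3(BJ)/def2-SVP in the gas phase for the 2-fluorophenyl member, 25.1 kcal/mol, is lower than that for the trifluoroacetyl member, 29.0 kcal/mol.

B: And the barriers from the geometry optimisation itself?

A: The barrier in electronic energy above the reactant at its lowest located minimum at B3LYP-D3(BJ)/def2-SVP in the gas phase for the trifluoroacetyl member, 51.5 kcal/mol, is lower than that for the 2-fluorophenyl member, 52.9 kcal/mol.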